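`CO[C:9](=O)[C@@:6]1(C)[CH:7]=[CH:3][C:2](c2cccc(F)c2)=[CH:4]1`

Let us start at the board with the five-membered carbon ring as drawn. C6 is the one ring carbon without a double bond, and it carries two groups: a methyl group and an ester group, attached through the carbonyl carbon C9. Its ring neighbours are C7 and C4, each with a single hydrogen, and each joined by a double bond to the next ring atom: C7 to C3, C4 to C2. C2 carries the fluorophenyl group, and C3 links C7 to C2.

Here is the step we want to think through: `CO[C:9](=O)[C@@:6]1(C)[CH:7]=[CH:3][C:2](c2cccc(F)c2)=[CH:4]1>>CO[C:9](=O)[C@@H:7]1[C:6](C)=[CH:4][C:2](c2cccc(F)c2)=[CH:3]1`. Reading the two sides against each other, C9-C6 breaks and C9-C7 forms, so the ester group moves from C6 to its neighbour C7. C7-C3 drops to a single bond, C2-C4 drops to a single bond, C6-C4 rises to a double bond and C3-C2 rises to a double bond. As drawn, from left to right, this step is a [1,5]-sigmatropic shift of an acyl group around a cyclopentadiene ring.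

What should we look for from these structures alone? The forecaster reasoned that the carbonyl carbon C9 would accept electron density from the ring pi system while C9-C6 loosened. It pictured C9 bridging C6 and C7 at once. The forecaster expected one bridged, nearly symmetric transition state on a path of a single stage. It reasoned that C9-C6 would lengthen and C9-C7 would shorten in concert. The forecaster concluded that the transition state would be central. The barrier was expected to stay below what an alkyl migration would need.

Before we walk the path, we fix our conventions. By bond order is meant the Wiberg bond order in the IAO basis. Energies are given in electronic energy at B3LYP-D3(BJ)/def2-SVP in the gas phase, unless something else is named, and a barrier is counted from the minimum at the reactant end of the path.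

We begin by watching C9 and its distances to C7 and C6. 2% into the stretch of the path in which the bonds change, the electronic energy at B3LYP-D3(BJ)/def2-SVP in the gas phase stands at 6.8 kcal/mol above the minimum at the reactant end of the path; C9-C7 is 2.27 Å long (bond order 0.05), C9-C6 is 1.56 Å long (0.87).

Where does the transition state lie? The transition state comes at 52% of the stretch of the path in which the bonds change. The blind forecast that the transition state would be central holds: the two forming and breaking bonds have made 50% of their change in bond order at the transition state, on average: by that measure (under 40% early, over 60% late) it is central; where it lies on the way, in per cent of the stretch, is another measure.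

Do the two bonds change together, or one after the other? The blind forecast that the two bonds would change together along the path is left without a verdict here.

For the profile as a whole, the forecast that the path would run in one stage holds: the path has a single stage.

Now for the height of the saddle point. The calculation gives a 30.9 kcal/mol barrier in electronic energy above the minimum at the reactant end of the path at ωB97M-V/def2-TZVP//B3LYP-D3(BJ)/def2-SVP in the gas phase. The path's own figure is a 28.3 kcal/mol barrier in electronic energy above the minimum at the reactant end of the path at B3LYP-D3(BJ)/def2-SVP in the gas phase. The blind forecast of 24.0 kcal/mol for the barrier in electronic energy above the minimum at the reactant end of the path at B3LYP-D3(BJ)/def2-SVP in the gas phase came out 4.3 kcal/mol too low.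

Now we read C9-C7 and C9-C6 once more, on the product side of the saddle point. 98% into the stretch of the path in which the bonds change, the electronic energy at B3LYP-D3(BJ)/def2-SVP in the gas phase stands at 5.5 kcal/mol above the minimum at the reactant end of the path; C9-C7 is 1.56 Å long (bond order 0.88), C9-C6 is 2.27 Å long (0.05). At 98% of that stretch the path is not yet at its end: the energy there lies 9.1 kcal/mol above the minimum at the product end of the path. The step as a whole has a -3.6 kcal/mol reaction energy in electronic energy between the minima at the two ends of the path at B3LYP-D3(BJ)/def2-SVP in the gas phase.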